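`C[C:3](C)([C:6]#[N:1])[B:5](c1ccco1)c1ccco1`

C3 of the reactant carries two methyl groups, the cyano carbon C6 and the boron atom B5, and B5 bears two furyl rings besides C3. The step is drawn as `C[C:3](C)([C:6]#[N:1])[B:5](c1ccco1)c1ccco1>>C[C:3](C)=[C:6]=[N:1][B:5](c1ccco1)c1ccco1`. As drawn, from left to right, this step is a 1,3 shift of boron from carbon to nitrogen in alpha-boryl nitriles.

One bond forms, B5-N1, and one breaks, B5-C3. N1 ends the cyano group and has C6 as its sole neighbour on the left side of the arrow; on the right side it has two neighbours, C6 and B5. C3 has four neighbours on the left and three on the right: the two methyl groups and C6. B5 keeps both furyl rings and has three neighbours on each side. C6 stands between C3 and N1 throughout. C3-C6, drawn single on the left, gains double-bond character on the right, and C6-N1 is drawn triple on the left and double on the right, so two double bonds meet at C6 in the product. Boron thus passes along the three-atom chain C3, C6, N1, while the methyl groups and the furyl rings take part in no drawn bond change. Neither side carries a formal charge.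

How high is the barrier to this passage at each level of theory, and how far does the number differ from one level to another? What does the step as a whole come to at each level?

The saddle point and the minima on both sides were optimised at B3LYP-D3(BJ)/def2-SVP in the gas phase, and every other level here is a single point on those structures. For the numbers that come next, the level is B3LYP-D3(BJ)/def2-SVP in the gas phase, the energies are given in electronic energy and a barrier is counted from the reactant at its lowest located minimum, unless something else is named.

The shifts come ahead of the barriers themselves. The first single point leaves the structures untouched, and in electronic energy in the gas phase, the change from B3LYP-D3(BJ)/def2-SVP to B3LYP-D3(BJ)/6-31G(d)//B3LYP-D3(BJ)/def2-SVP raises the barrier, counted from the reactant at its lowest located minimum, by 1.3 kcal/mol. On the same structures, in electronic energy in the gas phase, the change from B3LYP-D3(BJ)/def2-SVP to M06-2X/6-311+G(d,p)//B3LYP-D3(BJ)/def2-SVP lowers the barrier, counted from the reactant at its lowest located minimum, by 2.8 kcal/mol. The third single point stands on those structures too, and in electronic energy in the gas phase, the change from B3LYP-D3(BJ)/def2-SVP to ωB97X-D/def2-TZVP//B3LYP-D3(BJ)/def2-SVP lowers the barrier, counted from the reactant at its lowest located minimum, by 1.2 kcal/mol. As for the heights themselves, one set of structures, the saddle point and the minima on both sides as optimised at B3LYP-D3(BJ)/def2-SVP, gives a barrier in electronic energy above the reactant at its lowest located minimum in the gas phase of 28.4 kcal/mol at B3LYP-D3(BJ)/def2-SVP, 29.7 kcal/mol at B3LYP-D3(BJ)/6-31G(d), 25.6 kcal/mol at M06-2X/6-311+G(d,p) and 27.2 kcal/mol at ωB97X-D/def2-TZVP.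

Now the step as a whole, from the reactant to the product with its chain of C3, C6 and N1. The starting figure is a reaction energy of -6.5 kcal/mol in electronic energy between the reactant and the product, each at its lowest located minimum at B3LYP-D3(BJ)/def2-SVP in the gas phase. Next stands a reaction energy of -2.2 kcal/mol in electronic energy between the reactant and the product, each at its lowest located minimum at B3LYP-D3(BJ)/6-31G(d)//B3LYP-D3(BJ)/def2-SVP in the gas phase. The second single point brings a reaction energy of 1.2 kcal/mol in electronic energy between the reactant and the product, each at its lowest located minimum at M06-2X/6-311+G(d,p)//B3LYP-D3(BJ)/def2-SVP in the gas phase. The third brings a reaction energy of -1.2 kcal/mol in electronic energy between the reactant and the product, each at its lowest located minimum at ωB97X-D/def2-TZVP//B3LYP-D3(BJ)/def2-SVP in the gas phase.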